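`O=[N+]([O-])c1cccc([C:8](=[O:5])[CH2:3][SiH3:6])c1`

We start with what is drawn on the board: C8 bears the carbonyl oxygen O5 and a benzene ring with a nitro group in the meta position, and its other neighbour C3 is a methylene carbon carrying the silyl group, with Si6 at its centre. We write the whole step out as `O=[N+]([O-])c1cccc([C:8](=[O:5])[CH2:3][SiH3:6])c1>>O=[N+]([O-])c1cccc([C:8]([O:5][SiH3:6])=[CH2:3])c1`. Comparing the two sides, Si6-O5 forms and Si6-C3 breaks, while C3-C8 rises to a double bond and C8-O5 drops to a single bond.

The step drawn here, read from left to right, is a 1,3-shift of a silyl group from carbon to oxygen.

What should such a step cost? From the structures the forecaster pictured a cyclic transition state with silicon bound to both C3 and O5. The forecaster reasoned that silicon would tolerate this arrangement and that the lone pair on O5 would donate into silicon. Closing the ring and twisting the silyl group should be the main costs. The forecaster inferred a barrier height from these costs.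

And the energy of the product? The forecaster reasoned that the silicon-oxygen bond would be considerably stronger than the silicon-carbon bond. That gain should outweigh the exchange of the carbonyl double bond for a carbon-carbon double bond. The forecaster expected the step to release energy.

We need a convention before any number: the level is ωB97M-V/def2-TZVP//B3LYP-D3(BJ)/def2-SVP in the gas phase, the energies are given in electronic energy and a barrier is counted from the reactant at its lowest located minimum, unless something else is named. The calculation places the saddle point at a 27.8 kcal/mol barrier above the reactant at its lowest located minimum, in electronic energy at ωB97M-V/def2-TZVP//B3LYP-D3(BJ)/def2-SVP in the gas phase. The blind forecast of 31.0 kcal/mol for the barrier in electronic energy above the reactant at its lowest located minimum at ωB97M-V/def2-TZVP//B3LYP-D3(BJ)/def2-SVP in the gas phase was 3.2 kcal/mol too high.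

Now the kinds of energy, beginning from this bare electronic value. Zero-point energy is the vibrational energy that a molecule keeps even in its lowest quantum state. With that term included we arrive at a 27.1 kcal/mol barrier above the reactant at its lowest located minimum, in electronic energy with zero-point energy at ωB97M-V/def2-TZVP//B3LYP-D3(BJ)/def2-SVP in the gas phase. Enthalpy brings us to a 26.7 kcal/mol barrier above the reactant at its lowest located minimum, in enthalpy at ωB97M-V/def2-TZVP//B3LYP-D3(BJ)/def2-SVP in the gas phase. Free energy gives a 28.1 kcal/mol barrier above the reactant at its lowest located minimum, in free energy (harmonic, 1 M) at ωB97M-V/def2-TZVP//B3LYP-D3(BJ)/def2-SVP in the gas phase. The treatment of the low modes yields a 27.8 kcal/mol barrier above the reactant at its lowest located minimum, in free energy (low modes after Grimme, 1 M) at ωB97M-V/def2-TZVP//B3LYP-D3(BJ)/def2-SVP in the gas phase.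

We keep the same geometries and turn to other levels. The barrier in electronic energy above the reactant at its lowest located minimum in the gas phase, always with the saddle point and the minima on both sides as optimised at B3LYP-D3(BJ)/def2-SVP, comes to 31.5 kcal/mol at B3LYP-D3(BJ)/def2-SVP, 32.1 kcal/mol at M06-2X/6-311+G(d,p), 30.3 kcal/mol at PBE0-D3(BJ)/def2-SVP, 27.8 kcal/mol at PBE0-D3(BJ)/def2-TZVP and 27.8 kcal/mol at ωB97M-V/def2-TZVP. Taking one comparison, going from B3LYP-D3(BJ)/def2-SVP to PBE0-D3(BJ)/def2-TZVP//B3LYP-D3(BJ)/def2-SVP, in electronic energy in the gas phase, lowers the barrier, counted from the reactant at its lowest located minimum, by 3.7 kcal/mol.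

One more change of surroundings remains for the saddle point. At B3LYP-D3(BJ)/def2-SVP, in electronic energy, the SMD (solvation model based on density) continuum model of acetonitrile in place of the gas phase moves the barrier, counted from the reactant at its lowest located minimum, by 0.4 kcal/mol: the two values count as about the same. Likewise, at B3LYP-D3(BJ)/def2-SVP, in electronic energy, the SMD (solvation model based on density) continuum model of toluene in place of the gas phase moves the barrier, counted from the reactant at its lowest located minimum, by 0.5 kcal/mol: the two values count as about the same.

That leaves the product. The path shows a reaction energy that comes to -7.7 kcal/mol between the minima at the two ends of the path, in electronic energy at ωB97M-V/def2-TZVP//B3LYP-D3(BJ)/def2-SVP in the gas phase. The blind forecast of -12.0 kcal/mol for the reaction energy in electronic energy between the reactant and the product, each at its lowest located minimum at ωB97M-V/def2-TZVP//B3LYP-D3(BJ)/def2-SVP in the gas phase was 4.9 kcal/mol too low.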